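`O=C(C(F)(F)F)[C@@H:2]1[CH2:6][C@@H:9]2[CH:10]=[CH:11][C@H:4]1[CH:5]=[CH:1]2`

Given that C9-C6 and C4-C2 have to break and that no new bond joins two atoms that were apart in `O=C(C(F)(F)F)[C@@H:2]1[CH2:6][C@@H:9]2[CH:10]=[CH:11][C@H:4]1[CH:5]=[CH:1]2>>O=C(C(F)(F)F)[CH:2]=[CH2:6].[cH:9]1[cH:10][cH:11][cH:4][cH:5][cH:1]1`, what is each molecule, what becomes of the other bonds among the labelled atoms, and how does the barrier of this step stand?

The step drawn here, read from left to right, is a retro-Diels-Alder loss of an alkene from a bicyclooctadiene to an arene.

The reactant is a bicycle with C9 and C4 as its two bridgeheads, joined by three bridges of two carbons each: C6 and C2, C10 and C11, C1 and C5. The bridges C10-C11 and C5-C1 are drawn as double bonds, and the bridge C2-C6 as a single bond. C6 is a methylene carbon. C2 carries one hydrogen and a carbonyl carbon, and this carbonyl carbon bears the trifluoromethyl group. C9 and C4 each carry one hydrogen. With C9-C6 and C4-C2 broken, the reactant gives two molecules. One is a ketone with a vinyl group and a trifluoromethyl group on its carbonyl carbon, in which C2-C6 rises to a double bond. The other is benzene, whose six-membered ring consists of C9, C10, C11, C4, C5 and C1. The bonds C9-C10, C9-C1, C11-C4 and C4-C5, single in the reactant, gain double-bond character there. C10-C11 and C5-C1, double in the reactant, are ring bonds of benzene in the product.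

As its zero a barrier has the reactant at its lowest located minimum; a solvent model enters by single points alone, on the geometries optimised in the gas phase; the level is B3LYP-D3(BJ)/def2-SVP throughout, and the kind of energy is electronic. The barrier of this step is 18.2 kcal/mol in the gas phase, 17.1 kcal/mol in a conductor-like polarizable continuum model of toluene: the change of medium shifts the barrier by -1.1 kcal/mol. In the class as counted, 158 steps, this change of medium moves the barrier by -0.4 kcal/mol in the median; -0.6 kcal/mol to -0.1 kcal/mol covers eight of ten steps; this step belongs to those counted and lies below that span. Should a further step of the class come up, its barrier in the gas phase less 0.4 kcal/mol stands for the one in the conductor-like model of toluene, in most cases within 0.3 kcal/mol, the farthest that the span runs from its median; the margin speaks of the shift alone and leaves open whether the continuum model is right; the margin of this class is larger than half of its median shift (0.3 kcal/mol against 0.4 kcal/mol): in eight of ten counted steps the barrier shifts the same way, by -0.6 kcal/mol at one end and -0.1 kcal/mol at the other. Taking this step as the case, 18.2 kcal/mol less 0.4 kcal/mol is 17.8 kcal/mol; the barrier computed in the conductor-like model of toluene is 17.1 kcal/mol, so that 0.7 kcal/mol lies between the two, outside the margin; had nothing been taken off, 1.1 kcal/mol would lie between the two.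

How often such an estimate holds was counted on some computed cases of the class; for further cases it may hold less often.

With the geometries unchanged, a better level, ωB97M-V/def2-TZVP, gives this step a gas-phase barrier of 26.8 kcal/mol.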